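Groups first, in `c1ccc([C:4](/[CH:7]=[CH:5]\[CH3:1])=[O:2])cc1>>c1ccc(/[C:4](=[CH:7]/[CH:5]=[CH2:1])[OH:2])cc1`: on the left, C4 is a carbonyl carbon bearing O2 and a phenyl ring, and its remaining neighbour is the alkene carbon C7. The step drawn here, read from left to right, is a [1,5] sigmatropic shift of hydrogen from a methyl group, cis to the carbonyl group, to the oxygen of an enone or enal, giving a dienol. C7 and C5 each carry one hydrogen and are joined by the alkene double bond. C5 bears the methyl carbon C1, and H1 is one of the three hydrogens on C1. The cis relation as drawn places C1 and C4 on the same side of that double bond. The H1-C1 bond breaks and a new H1-O2 bond forms. Along the chain from C1 to O2, C1-C5 rises to a double bond, C5-C7 drops to a single bond, C7-C4 rises to a double bond, and C4-O2 drops to a single bond. What is new in the dienol: C1 is a methylene end, O2 bears the former H1 as a hydroxyl group, and O2 stands cis to C5 across the new C7-C4 double bond.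

Both barriers start from the reactant at its lowest located minimum; B3LYP-D3(BJ)/def2-SVP, gas phase, is the level of geometries, harmonic frequencies and energies alike; in this class one molecule passes through the saddle point. To the electronic barrier is added the change in zero-point energy, the energy that a molecule's vibrations keep even at absolute zero. This step's barrier: 27.4 kcal/mol in electronic energy, 24.6 kcal/mol with zero-point energy; the correction is -2.8 kcal/mol. In the 225 steps counted for this class the median correction is -2.6 kcal/mol, four in five from -2.8 kcal/mol to -2.5 kcal/mol; this step's correction lies at the lower end of that range. Taking 2.6 kcal/mol off the electronic barrier of each of these steps gave the one with zero-point energy to within 0.2 kcal/mol in at least four cases in five: the margin to keep. What the median correction gives here, 24.8 kcal/mol, misses the computed 24.6 kcal/mol by 0.2 kcal/mol: inside the margin.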